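Let us begin with what the forecaster has on the board: the structures, the bonds that change, the level and the medium, and not one number from the calculation. We write the step as it stands: `C[N@H+:4](CC#N)[BH3-:1].[CH2:2]=[O:8]>>C[N:4](CC#N)[BH2:1].[CH3:2][OH:8]`. As drawn, from left to right, this step is a transfer of two hydrogens from an amine borane to a carbonyl group. Partner A is `[BH3-:1][N@H+:4](C)CC#N`, which bears B1, N4, H4 and H1, and partner B is `[CH2:2]=[O:8]`, which bears C2 and O8.

Now we read the drawing. In partner A, B1 is bonded to N4. B1 carries H1 and two other hydrogens, and N4 carries H4, a methyl group and a methylene that bears the cyano group. Partner B is a carbonyl, with C2 double-bonded to O8. As drawn, H4-O8 and H1-C2 form, H4-N4 and B1-H1 break, and C2-O8 drops to a single bond. What nobody can read off this drawing is how high the path climbs, or where along it the transition state stands.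

The forecaster reasoned that the methyl group should make H1 more hydridic and H4 less acidic. It reasoned that the cyano group should do the opposite to both. The forecaster concluded that these effects should roughly cancel, and that the step should behave much like the parent amine borane. It reasoned that partner B should be a small and highly electrophilic acceptor, and that the barrier should reflect this. The forecaster thought that C2 should be the better electrophile, and that O8 should become strongly basic only once H1 is partly delivered. It expected B1-H1 to be clearly stretched and H1-C2 to be still long at the transition state. The forecaster concluded that the transition state should be central.

We turn to the calculation, and we note one line of bookkeeping: the setting, unless another is named: electronic energy, ωB97M-V/def2-TZVP//B3LYP-D3(BJ)/def2-SVP, the gas phase, with a barrier measured from the separated molecules. The path runs in one stage, and the transition state carries a single imaginary frequency of 617i cm-1. The climb to that point comes out as a 5.0 kcal/mol barrier at ωB97M-V/def2-TZVP//B3LYP-D3(BJ)/def2-SVP in the gas phase, in electronic energy, above the separated molecules. The blind forecast of 19.0 kcal/mol for the barrier in electronic energy above the separated molecules at ωB97M-V/def2-TZVP//B3LYP-D3(BJ)/def2-SVP in the gas phase was 14.0 kcal/mol too high. Across the whole step, the calculation gives a -26.5 kcal/mol reaction energy at ωB97M-V/def2-TZVP//B3LYP-D3(BJ)/def2-SVP in the gas phase, in electronic energy, between the separate, relaxed molecules of the two sides.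

Now the geometry. We take H1 next, on its way from B1 to C2. On the boron side we write up B1-H1 measuring 1.23 Å at the reactant end of the path and beside it B1-H1 measuring 1.36 Å at the transition state. The forecast of 1.38 Å for B1-H1 was 0.02 Å too long, which counts as a hit. For the carbon side, the optimised structure has H1-C2 measuring 1.11 Å at the product end of the path and H1-C2 measuring 1.42 Å at the transition state. The forecast of 1.45 Å for H1-C2 was 0.03 Å too long, which counts as a hit. H4 travels between N4 and O8. Here the calculation places H4-N4 measuring 1.03 Å at the reactant end of the path, H4-N4 measuring 1.13 Å at the transition state and H4-O8 measuring 1.38 Å.

One more convention belongs on the board: the charges are IAO charges and the bond orders are of Wiberg's kind, in the IAO basis, at B3LYP-D3(BJ)/def2-SVP. What of the electrons? Partner A has given up 0.25 e of charge at the transition state, and partner B has taken up 0.25 e of charge at the transition state. O8 shows -0.36 e on O8 at the reactant end of the path and then -0.53 e on O8 at the transition state. B1 shows -0.37 e on B1 at the reactant end of the path and then -0.19 e on B1 at the transition state. The carbon-oxygen and boron-nitrogen links show a C2-O8 bond order of 1.42 and a B1-N4 bond order of 0.87.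

What does it cost to bend the partners into this shape? The electronic distortion energy of partner B at B3LYP-D3(BJ)/def2-SVP in the gas phase, 10.9 kcal/mol, is smaller than that of partner A, 19.4 kcal/mol. Against that stands an electronic interaction energy of -32.4 kcal/mol between the two distorted partners at the transition state at B3LYP-D3(BJ)/def2-SVP in the gas phase.

In the imaginary mode itself, H1-C2 makes up 42% of the stretching of the four forming and breaking bonds in the imaginary mode, and H4-O8 makes up 27% of the stretching of the four forming and breaking bonds in the imaginary mode. Now we ask how far each bond has come. H1-C2 stands at 42% of its change in bond order at the transition state, and B1-H1 stands at 44% of its change in bond order. On the other hydrogen, H4-O8 stands at 26% of its change in bond order, and H4-N4 stands at 26% of its change in bond order. On average the four forming and breaking bonds stand at 35% of their change in bond order. The blind forecast that the transition state would be central does not hold: this is an early transition state.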